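The forecaster in this case had the drawn structures, the list of bonds that change, the level and the medium; it had no computed number of any kind. The step as drawn is `C[C:6]1(C)[C:7](=O)[O:8][C@H:2]1c1ccc(Br)cc1>>C[C:6](C)=[CH:2]c1ccc(Br)cc1.O=[C:7]=[O:8]`. As drawn, from left to right, this step is a loss of carbon dioxide from a beta-lactone ([2+2] cycloreversion to an alkene).

The reactant, `C[C:6]1(C)[C:7](=O)[O:8][C@H:2]1c1ccc(Br)cc1`, is built around a four-membered ring that holds one oxygen atom. Reading the labels round the ring gives C2, O8, C7 and C6. C2 carries the bromine-substituted aryl ring and one hydrogen, C6 carries two methyl groups, and C7 is the carbonyl carbon. The products are `C[C:6](C)=[CH:2]c1ccc(Br)cc1` and `O=[C:7]=[O:8]`. The drawing asks for two bonds to break, C6-C7 and C2-O8. C6-C2 rises to a double bond, and O8-C7 rises to a double bond. What a drawing cannot say is how high the climb is, how far each ring bond stretches at the transition state, or where between the two ends that state stands.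

The forecaster reasoned that the aryl ring on C2 would stabilize positive charge as C2-O8 stretched. It thought the departing fragment would hold the compensating negative charge. The two methyl groups on C6 were expected to ease the lengthening of C6-C7, but they should contribute less than the aryl ring would at C2. The forecaster concluded that C2-O8 should be stretched to a greater length at the transition state than C6-C7. It judged that the small ring would help the step. It reasoned that breaking two sigma bonds with only partial compensation from the forming pi bonds would work against it. It also expected a central transition state.

Now to the calculation. What follows is enthalpy at ωB97M-V/def2-TZVP on geometries from B3LYP-D3(BJ)/def2-SVP in the gas phase wherever nothing else is named, with each barrier counted from the reactant at its lowest located minimum. The step as a whole carries a -10.8 kcal/mol reaction energy in enthalpy between the separate, relaxed molecules of the two sides at ωB97M-V/def2-TZVP//B3LYP-D3(BJ)/def2-SVP in the gas phase. The climb to the transition state comes out as a barrier in enthalpy above the reactant at its lowest located minimum at ωB97M-V/def2-TZVP//B3LYP-D3(BJ)/def2-SVP in the gas phase that comes to 42.0 kcal/mol. The blind forecast of 36.0 kcal/mol for the barrier in enthalpy above the reactant at its lowest located minimum at ωB97M-V/def2-TZVP//B3LYP-D3(BJ)/def2-SVP in the gas phase lies 6.0 kcal/mol under the calculated value.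

Geometry is the next question, beginning with the carbon-carbon bond of the ring. The path opens with C6-C7 at 1.53 Å at the reactant end of the path, and it passes through C6-C7 at 1.73 Å at the transition state. The forecast of 1.95 Å for C6-C7 is 0.22 Å longer than the calculated value. The carbon-oxygen bond of the ring is the second length to examine. The same path takes C2-O8 at 1.46 Å at the reactant end of the path to C2-O8 at 2.24 Å at the transition state. The forecast of 2.15 Å for C2-O8 is 0.09 Å shorter than the calculated value and counts as a hit.

Lengths alone leave open how far each bond has come, and a second measure is useful here. For that measure, by bond order is meant the Wiberg bond order in the IAO basis, by charge the IAO charge, at B3LYP-D3(BJ)/def2-SVP. The overall form of the path is simple to state: the path has a single stage. The two breaking bonds carry a bond order of 0.60 for C6-C7 at the transition state and a bond order of 0.16 for C2-O8. The other two ring bonds carry a bond order of 1.18 for C6-C2 and a bond order of 1.49 for O8-C7. Expressed as progress, C6-C7 stands at 34% of its change in bond order, and C2-O8 stands at 82% of its change in bond order. C2-O8 is further along than C6-C7 at the transition state. For the position of the saddle point along the path, one figure remains: on average the two breaking bonds stand at 58% of their change in bond order at the transition state. The blind forecast that the transition state would be central holds: the saddle point is central.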